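What can I say about this barrier before anything is computed for this molecule? I start with the drawings.

The reactant is `C=[C:3]=[CH:2][N:7]=[C:5]=O`. It is one open chain. A terminal methylene end is double-bonded to C3. C3 is double-bonded to C2. C2 carries one hydrogen and is joined to N7. N7 is double-bonded to C5, and C5 is double-bonded to oxygen. There are no rings.

The product is `C=[C:3]1[N:7]2[C:5](=O)[CH:2]12`. Now I trace it atom by atom. C3 is joined to N7 and to C2. N7 is joined to C5. C5 keeps its oxygen and is joined to C2. C2 and N7 remain joined as well. That gives two rings of three atoms, fused along the bond between C2 and N7.

Which bonds are new? C2-C5 forms. N7-C3 forms. I count two new bonds, and nothing breaks outright. C2-C3 drops to a single bond. N7-C5 drops to a single bond. The methylene end stays double-bonded to C3, and the oxygen stays double-bonded to C5. The reacting atoms C2, C3, C5 and N7 make a ring of four atoms at the transition state.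

How high is the climb for this molecule itself? I fix the convention: barriers are counted from the minimum at the reactant end of the path; unless something else is named they are given in electronic energy, in the gas phase, at ωB97M-V/def2-TZVP//B3LYP-D3(BJ)/def2-SVP. For this chain the calculation finds a barrier of 63.8 kcal/mol in electronic energy above the minimum at the reactant end of the path at ωB97M-V/def2-TZVP//B3LYP-D3(BJ)/def2-SVP in the gas phase. And where does the path end? The bicyclic product brings a reaction energy of 37.9 kcal/mol in electronic energy between the minima at the two ends of the path at ωB97M-V/def2-TZVP//B3LYP-D3(BJ)/def2-SVP in the gas phase.

Now I step back. What was available without that calculation? I look for reactions with the same bond changes.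

The members of the class share this much: C2-C5 and N7-C3 form, and C2-C3 and C2-N7 and N7-C5 change their bond order, from one reactant molecule, in the RGD1 data set, computed anew at B3LYP-D3(BJ)/def2-SVP. Nothing else is shared by rule. The numbers of the class are counted over the 37 reactions of this class from the RGD1 data set that we have computed anew, each with a path of our own that joins its two ends.

The anchor is a median barrier of the class of 75.4 kcal/mol in electronic energy above the minimum at the reactant end of the path. How wide is the spread around it? At one end stands a 10th-percentile barrier of the class of 54.2 kcal/mol. At the other end stands a 90th-percentile barrier of the class of 99.3 kcal/mol.

How does that serve for my molecule? Here the class card's estimate of 75.4 kcal/mol for the barrier in electronic energy above the minimum at the reactant end of the path at ωB97M-V/def2-TZVP//B3LYP-D3(BJ)/def2-SVP in the gas phase, made without this reaction, came out 11.6 kcal/mol too high. How good is such an estimate across the set? The test of the card itself gives a mean absolute error of 14.7 kcal/mol for the card's own estimate of the barrier in electronic energy (the median of the other members), each member left out in turn. In the same test, for 11% of the members the left-out estimate lies within two kcal/mol of the calculated barrier.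

The lengths remain. I take the class numbers: a median C2-C5 length of 1.68 Å at the transition states of the class and a median N7-C3 length of 2.06 Å. What do they give for this case? For one new bond, the class card's estimate of 1.68 Å for C2-C5 at the transition state, made without this reaction, came out 0.10 Å too long. For the other new bond, the class card's estimate of 2.07 Å for N7-C3 at the transition state, made without this reaction, came out 0.03 Å too long. The optimised saddle point of this reaction has 1.58 Å for C2-C5 and 2.04 Å for N7-C3 at the transition state.

Which of the two new bonds has come further there? I need a yardstick: bond orders are Wiberg bond orders in the IAO basis, at B3LYP-D3(BJ)/def2-SVP. By that yardstick, C2-C5 is further along than N7-C3 at the transition state. Where along the path does the saddle point lie? By the same analysis, the transition state is central.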